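`Brc1cccc(CSC[C:2](c2c[nH]c3ccccc23)=[O:4])c1.[IrH+:7]<-1<-2<-3<-4<-5([N:6](S(=O)(=O)C)CC[NH2:3]5)<-[c-]5(C)[c]1(C)[c]2(C)[c]4([c]35C)C`

The organic partner is a ketone: its carbonyl carbon C2, double-bonded to O4, carries an indole ring through a carbon of the nitrogen-containing ring, and a methylene group that leads through a sulfide sulfur and a second methylene group to a bromophenyl ring. This ketone is bound to nothing else, and the drawing sets it beside the iridium complex as a separate molecule with no bond to the metal. The reduction of this ketone to its secondary alcohol reads `Brc1cccc(CSC[C:2](c2c[nH]c3ccccc23)=[O:4])c1.[IrH+:7]<-1<-2<-3<-4<-5([N:6](S(=O)(=O)C)CC[NH2:3]5)<-[c-]5(C)[c]1(C)[c]2(C)[c]4([c]35C)C>>Brc1cccc(CSC[C@@H:2](c2c[nH]c3ccccc23)[OH:4])c1.[Ir+:7]<-1<-2<-3<-45(<-[c]6(C)[c-]1(C)[c]2([c]4([c]36C)C)C)[NH:3]CC[N:6]5S(C)(=O)=O`. The neural network potential OrbMol v2 provided both energies and geometries. Arrows mark ligand atoms that lend electrons to the metal, and neighbouring carbons with arrows are held side-on as one unit. In the starting complex Ir7 carries pentamethylcyclopentadienyl and a mesylated ethylenediamine. The diamine holds Ir7 through N3 and N6, which closes a chelate ring; the methanesulfonyl group sits on N6, while N3 bears H3 and a second hydrogen. The charges drawn on the metal and on its ring cancel, and the complex is neutral. What happens here is a transfer of two hydrogens, one from iridium and one from nitrogen, to a carbonyl group. As the drawing has it, C2-H7 and O4-H3 form, and Ir7-H7 and N3-H3 break. In the product drawing C2 has a defined configuration, with the indole ring and the sulfur-bearing chain still in place.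

The drawing leaves several questions open. Do the partners part as the atoms move? The two molecules lie together as one complex at the start and at the end. Which substituent of C2 meets the ring ligand of Ir7? The aromatic ring on C2 faces the ring ligand of Ir7, and the opposite arrangement was not computed. Do the hydrogens travel in step, or does one lead? The hydride still bridges metal and carbon at the transition state, nearer to carbon, while the proton is on the move. Ir7-H7 passes from 1.59 Å before the step to 1.84 Å at the saddle, and C2-H7 is 1.26 Å at the saddle point and 1.10 Å after the step. How far has the other hydrogen gone? N3-H3 is 1.02 Å before the step and 1.21 Å at the saddle, and the angle N3-H3-O4 is 167° in the transition structure. No length is given for O4-H3 in the transition structure, where the method is less sure. O4-H3 is 0.97 Å after the step. How do the carbonyl group and the chelate ring respond? At the transition state O4-C2 comes to 1.33 Å; it is 1.23 Å before the step and 1.42 Å after the step. Before the step Ir7-N3 is 2.15 Å, at the transition state 2.09 Å, after the step 1.97 Å, and before the step Ir7-N6 is 2.13 Å, at the saddle point 2.10 Å, after the step 2.03 Å.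

What does the step cost in energy, and where does it end? OrbMol v2 imitates ωB97M-V/def2-TZVPD; a small network trained at that level on similar steps corrected the electronic energies. The electronic energies contain no zero-point energy, and a hydrogen moves in this step. Barriers count from the first minimum, as gas-phase electronic energy. The step requires a climb of 22.6 kcal/mol to the saddle point. One conformer and arrangement of the partners was followed, and a lower one is not ruled out. The second minimum sits 9.0 kcal/mol above the first, and the end of the step faces a barrier of 13.6 kcal/mol for the way back. The earlier and later steps of the cycle were not calculated.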